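Take the labels in `COC(=O)[c:2]1c(=O)o[cH:1][cH:9][cH:4]1.Cl[CH:3]=[CH2:6]>>COC(=O)[C@:2]12C(=O)O[C@H:1]([CH:9]=[CH:4]1)[CH2:6][C@@H:3]2Cl`. C2 carries the ester group and stands next to the ring carbonyl carbon. C1 carries a hydrogen and is bonded to the ring oxygen. On the other molecule, C3 carries the chlorine and C6 is the methylene end.

Which atoms meet? Two bonds form, C2-C3 and C1-C6, so the carbon with the ester group meets the carbon with the chlorine, and the carbon on the ring oxygen meets the methylene end. C3-C6 drops to a single bond, and so do C2-C4 and C9-C1. C4-C9 rises to a double bond. The ester group and the chlorine stay on their carbons. The step drawn here, read from left to right, is a Diels-Alder reaction of a 2-pyrone with an alkene.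

The saddle point and the minima on both sides were optimised at B3LYP-D3(BJ)/def2-SVP, and every other level named below is a single point on those structures. How high is the barrier at the level of the geometry, and what reaction energy stands beside it? How far do the two numbers differ at the other levels?

Here the level is B3LYP-D3(BJ)/def2-SVP in the gas phase, energies are told in electronic energy and a barrier is measured from the separated molecules, save where something else is named. For the structures above, the calculation gives a barrier of 14.0 kcal/mol at B3LYP-D3(BJ)/def2-SVP in the gas phase, in electronic energy, above the separated molecules. Beside it stands a -27.5 kcal/mol reaction energy at B3LYP-D3(BJ)/def2-SVP in the gas phase, in electronic energy, between the separate, relaxed molecules of the two sides.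

What happens when the functional keeps its name and the basis set changes? The structures stay, and B3LYP-D3(BJ)/def2-TZVP takes over. This single point yields a barrier of 18.7 kcal/mol at B3LYP-D3(BJ)/def2-TZVP//B3LYP-D3(BJ)/def2-SVP in the gas phase, in electronic energy, above the separated molecules. The step also carries a -20.3 kcal/mol reaction energy at B3LYP-D3(BJ)/def2-TZVP//B3LYP-D3(BJ)/def2-SVP in the gas phase, in electronic energy, between the separate, relaxed molecules of the two sides. Going from B3LYP-D3(BJ)/def2-SVP to B3LYP-D3(BJ)/def2-TZVP//B3LYP-D3(BJ)/def2-SVP, in electronic energy in the gas phase, raises the barrier, counted from the separated molecules, by 4.7 kcal/mol.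

What of B3LYP/6-31G(d), with its other basis set? On the same structures the climb comes to a barrier of 26.0 kcal/mol at B3LYP/6-31G(d)//B3LYP-D3(BJ)/def2-SVP in the gas phase, in electronic energy, above the separated molecules. The reaction energy here is a -16.6 kcal/mol reaction energy at B3LYP/6-31G(d)//B3LYP-D3(BJ)/def2-SVP in the gas phase, in electronic energy, between the separate, relaxed molecules of the two sides, as the level's name in that figure states. Going from B3LYP-D3(BJ)/def2-SVP to B3LYP/6-31G(d)//B3LYP-D3(BJ)/def2-SVP, in electronic energy in the gas phase, raises the barrier, counted from the separated molecules, by 12.0 kcal/mol.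

The next question concerns another functional, PBE0-D3(BJ)/def2-TZVP. For this step it yields a barrier of 15.1 kcal/mol at PBE0-D3(BJ)/def2-TZVP//B3LYP-D3(BJ)/def2-SVP in the gas phase, in electronic energy, above the separated molecules. The two sides of the step then stand at a -31.1 kcal/mol reaction energy at PBE0-D3(BJ)/def2-TZVP//B3LYP-D3(BJ)/def2-SVP in the gas phase, in electronic energy, between the separate, relaxed molecules of the two sides. Going from B3LYP-D3(BJ)/def2-SVP to PBE0-D3(BJ)/def2-TZVP//B3LYP-D3(BJ)/def2-SVP, in electronic energy in the gas phase, raises the barrier, counted from the separated molecules, by 1.1 kcal/mol.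

How does ωB97X-D/6-311+G(d,p) treat the same saddle point? The climb here is a barrier of 19.7 kcal/mol at ωB97X-D/6-311+G(d,p)//B3LYP-D3(BJ)/def2-SVP in the gas phase, in electronic energy, above the separated molecules. With it comes a -31.0 kcal/mol reaction energy at ωB97X-D/6-311+G(d,p)//B3LYP-D3(BJ)/def2-SVP in the gas phase, in electronic energy, between the separate, relaxed molecules of the two sides. Going from B3LYP-D3(BJ)/def2-SVP to ωB97X-D/6-311+G(d,p)//B3LYP-D3(BJ)/def2-SVP, in electronic energy in the gas phase, raises the barrier, counted from the separated molecules, by 5.7 kcal/mol.

One level remains, M06-2X/6-31G(d). Its single point on these structures yields a barrier of 15.8 kcal/mol at M06-2X/6-31G(d)//B3LYP-D3(BJ)/def2-SVP in the gas phase, in electronic energy, above the separated molecules. The step then carries a -33.6 kcal/mol reaction energy at M06-2X/6-31G(d)//B3LYP-D3(BJ)/def2-SVP in the gas phase, in electronic energy, between the separate, relaxed molecules of the two sides. Going from B3LYP-D3(BJ)/def2-SVP to M06-2X/6-31G(d)//B3LYP-D3(BJ)/def2-SVP, in electronic energy in the gas phase, raises the barrier, counted from the separated molecules, by 1.8 kcal/mol.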